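An azide group and a cyclopentyl group sit on neighbouring carbons of a pyridine ring in `c1cc(C2CCCC2)[c:2]([N:6]=[N+:5]=[N-:8])[n:9]c1>>c1cc(C2CCCC2)[c:2]2[n:6][n:5][n:8][n:9]2c1`. The step drawn here, read from left to right, is an azide-tetrazole ring closure. The reactant is an azidopyridine with a cyclopentyl substituent; the product is its isomer, a fused bicyclic molecule in which a tetrazole ring shares an edge with the six-membered ring. The azide chain runs from C2 through N6 and N5 to the terminal N8, with a formal positive charge on N5 and a formal negative charge on N8. C2 stands next to the ring nitrogen N9 on one side and next to the carbon bearing the cyclopentyl group on the other. The new bond is N9-N8, which forms between the end of the chain and the ring nitrogen. It closes a five-membered ring of C2, N6, N5, N8 and N9, and this ring shares C2 and N9 with the six-membered ring. In the product N9 is bonded to three atoms, and the drawing carries no formal charges. C2-N6, a single bond in the reactant, gains double-bond character, and N5-N6, a double bond in the reactant, loses double-bond character. Every barrier is taken from the reactant at its lowest located minimum; the barriers told here are electronic energies, all at B3LYP-D3(BJ)/def2-SVP; the geometries are those optimised in the gas phase, and a solvent model enters by single-point energies on them. In the gas phase this step's barrier is 19.5 kcal/mol; in a conductor-like polarizable continuum model of toluene it is 18.9 kcal/mol: the change of medium shifts the barrier by -0.6 kcal/mol. Taking the 414 counted steps of the class together, the median of the shifts is -0.6 kcal/mol, and -0.9 kcal/mol to -0.2 kcal/mol is the span of eight in ten; this step belongs to those counted and lies within that span. When a further step of the class is taken up, its barrier in the gas phase less 0.6 kcal/mol stands for the one in the conductor-like model of toluene, in most cases within 0.4 kcal/mol (so far does the span reach from its median); the margin is on the shift alone, not on how true the continuum model is; at 0.4 kcal/mol the margin is over half of the median's 0.6 kcal/mol: the rule says which way the barrier shifts rather than how far. Put to this step, the rule gives 19.5 kcal/mol less 0.6 kcal/mol, or 18.9 kcal/mol: to the tenth the barrier computed in the conductor-like model of toluene; had nothing been taken off, 0.6 kcal/mol would lie between the two.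

How often such an estimate holds was counted on some computed cases of the class; for further cases it may hold less often.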